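`C=C[N:7]=[N+:2]=[N-:9].Clc1ccc([C:4]#[CH:6])cc1>>C=C[n:7]1[n:2][n:9][c:4](-c2ccc(Cl)cc2)[cH:6]1`

`C[N:7]=[N+:2]=[N-:9].Clc1ccc([C:4]#[CH:6])cc1>>C[n:7]1[n:2][n:9][c:4](-c2ccc(Cl)cc2)[cH:6]1`

The two reactions drawn here belong to one class: read from left to right, each is a 1,3-dipolar cycloaddition of an azide to an alkyne.

Common to the vinyl member and the methyl member is the alkyne, a chlorobenzene ring that carries a terminal triple bond para to the chlorine: C4 is bonded to the ring, and C6 bears one hydrogen. Also common is the azide chain N7, N2, N9, drawn with two double bonds, a formal positive charge on N2 and a formal negative charge on N9. Two bonds form in both reactions, N7-C6 and N9-C4, and none breaks as drawn. N2 stays bonded to N7 and N9, and C4 stays bonded to C6, so the chain and the two alkyne carbons close a ring of five atoms. The one group that is changed stands on N7, an atom that gains a bond: the vinyl member has a two-carbon unit with a carbon-carbon double bond there, joined through one of its carbons, and the methyl member has one carbon with three hydrogens. The products are triazoles: each holds the para-chlorophenyl group on C4, hydrogen on C6, and the vinyl or methyl group on N7.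

A barrier means, for both members, the height above the separated molecules; the energies at both levels rest on the geometries optimised at B3LYP-D3(BJ)/def2-SVP; the barriers are given in electronic energy, in the gas phase; which barrier is the lower is said only for gaps over 1.0 kcal/mol. The barriers at M06-2X/def2-TZVP are 24.0 kcal/mol for the vinyl member and 22.6 kcal/mol for the methyl member: the two lie 1.4 kcal/mol apart, and the methyl member has the lower barrier. At ωB97M-V/def2-TZVP, the vinyl member has a barrier of 21.4 kcal/mol and the methyl member one of 20.2 kcal/mol; between the two lies a gap of 1.2 kcal/mol, the methyl member being the lower. With the change of level the vinyl member's barrier moves by -2.6 kcal/mol and the methyl member's by -2.4 kcal/mol; the methyl member's barrier less the vinyl member's makes a gap of -1.4 kcal/mol before the change and of -1.2 kcal/mol after, a move of 0.2 kcal/mol. Across 697 counted pairs of 504 reactions in this class, barriers move by 2.6 kcal/mol in the median, gaps by 0.1 kcal/mol, each taken without its sign; in eight of ten pairs the gap moves by 0.3 kcal/mol at most; of the 364 pairs with a called gap at M06-2X/def2-TZVP the order is the same at ωB97M-V/def2-TZVP for 344, the other way round for none and too close to call for 20; this pair is one of those counted. Where a further pair of the class comes in, the gap at ωB97M-V/def2-TZVP is usually found within 0.3 kcal/mol of the gap at M06-2X/def2-TZVP; the barriers themselves move at least twice as far: 2.6 kcal/mol in the median against 0.1 kcal/mol; these numbers are on the change of level alone, not on how true either level is. Here the gap moves by 0.2 kcal/mol, which is within the allowance of 0.3 kcal/mol; the pair's order holds: the methyl member has the lower barrier at M06-2X/def2-TZVP and at ωB97M-V/def2-TZVP.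

How often such an estimate holds was counted on some computed cases of the class; for further cases it may hold less often.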